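On seeing `Cc1cccc[n:7]1.CC[C@@H:3](C)[Cl:8]>>CC[C@H:3](C)[n+:7]1ccccc1C.[Cl-:8]`, the forecaster thought that N7 would attack C3 from the side opposite Cl8, and that the chloride would leave as the new bond grew. As drawn, from left to right, this step is a Menshutkin-type alkylation of an azine at nitrogen by an alkyl halide. Partner A is `Cc1cccc[n:7]1`, which bears N7, and partner B is `CC[C@@H:3](C)[Cl:8]`, which bears C3 and Cl8.

What do the drawn structures offer to reason from? C3 is a secondary carbon bearing a methyl group, an ethyl group, a hydrogen and the chlorine. N7 stands in a six-membered ring, and the ring carbon next to it carries a methyl group. On the right of the arrow N7 bears the formal positive charge and the chlorine stands alone as chloride. N7-C3 forms and C3-Cl8 breaks.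

How high should the climb be? The forecaster reasoned that a secondary carbon would demand more than a methyl or primary one. It thought that the methyl group next to N7 would stand beside the forming bond and get in the way of the alkyl groups on C3. The forecaster judged the ring nitrogen a moderate nucleophile. It judged the chloride a moderate leaving group. The forecaster assumed that the complex of the two molecules would be weakly bound. From these points the forecaster inferred a single figure for the barrier.

How long should the two partial bonds be? The forecaster pictured a transition state in which both would be long. It reasoned that the methyl group next to N7 would force the ring to tilt and would stretch them further. The forecaster guessed a separate distance for each of the two.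

Where on the path should the transition state stand? The forecaster argued that separating charge would be unfavourable until the solvent caught up. It expected the ion pair at the product end to lie not strongly below the complex. The forecaster concluded that bond making and bond breaking would be balanced, and that the transition state would be central.

What does the calculation make of the climb? Its terms come first: barriers are counted from the complex of the two partners; unless something else is named they are given in free energy (harmonic, 1 M), in a conductor-like polarizable continuum model of acetonitrile, at B3LYP-D3(BJ)/def2-TZVP//B3LYP-D3(BJ)/ma-def2-SVP (with p functions on hydrogen); the geometries were optimised in that medium too. Keeping the structures of the saddle point and of the minima on both sides as B3LYP-D3(BJ)/ma-def2-SVP (with p functions on hydrogen) gave them, the barrier in free energy (harmonic, 1 M) above the complex of the two partners in a conductor-like polarizable continuum model of acetonitrile is 17.7 kcal/mol at B3LYP-D3(BJ)/ma-def2-SVP (with p functions on hydrogen), 26.3 kcal/mol at M06-2X/def2-TZVP, 25.4 kcal/mol at ωB97M-V/def2-TZVP, 25.5 kcal/mol at ωB97X-D/def2-TZVP and 20.4 kcal/mol at B3LYP-D3(BJ)/def2-TZVP. The blind forecast of 27.0 kcal/mol for the barrier in free energy (harmonic, 1 M) above the complex of the two partners at B3LYP-D3(BJ)/def2-TZVP//B3LYP-D3(BJ)/ma-def2-SVP (with p functions on hydrogen) in a conductor-like polarizable continuum model of acetonitrile was 6.6 kcal/mol too high.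

What lies at the far end of the path? The step closes with a -10.2 kcal/mol reaction energy in free energy (harmonic, 1 M) between the minima at the two ends of the path at B3LYP-D3(BJ)/def2-TZVP//B3LYP-D3(BJ)/ma-def2-SVP (with p functions on hydrogen) in a conductor-like polarizable continuum model of acetonitrile.

How much of the climb hangs on the medium? Three media answer this. Taking them in turn, going from the gas phase to a conductor-like polarizable continuum model of dichloromethane at B3LYP-D3(BJ)/ma-def2-SVP (with p functions on hydrogen), both on the geometries optimised in a conductor-like polarizable continuum model of acetonitrile, in electronic energy, lowers the barrier, counted from the complex of the two partners, by 8.9 kcal/mol. Then, going from the gas phase to a conductor-like polarizable continuum model of acetonitrile at B3LYP-D3(BJ)/ma-def2-SVP (with p functions on hydrogen), both on the geometries optimised in a conductor-like polarizable continuum model of acetonitrile, in electronic energy, lowers the barrier, counted from the complex of the two partners, by 10.1 kcal/mol. Finally, going from the gas phase to a conductor-like polarizable continuum model of water at B3LYP-D3(BJ)/ma-def2-SVP (with p functions on hydrogen), both on the geometries optimised in a conductor-like polarizable continuum model of acetonitrile, in electronic energy, lowers the barrier, counted from the complex of the two partners, by 10.3 kcal/mol.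

What do the distances look like in the optimised structures? The breaking bond comes up with C3-Cl8 at 1.87 Å at the reactant end of the path and C3-Cl8 at 2.51 Å at the transition state. The forecast of 2.35 Å for C3-Cl8 was 0.16 Å too short. The forming bond has N7-C3 at 2.41 Å, and the path ends with N7-C3 at 1.51 Å at the product end of the path. The blind forecast of 2.25 Å for N7-C3 at the transition state was 0.16 Å too short.

The remaining questions need two terms: by bond order is meant the Wiberg bond order in the IAO basis, by charge the IAO charge, at B3LYP-D3(BJ)/ma-def2-SVP (with p functions on hydrogen). What happens to the charges on the way to the saddle point? The leaving atom shows Cl8 with a charge of -0.22 e at the reactant end of the path and Cl8 with a charge of -0.72 e at the transition state. The attacking atom shows N7 with a charge of -0.34 e at the reactant end of the path and N7 with a charge of -0.25 e at the transition state. Between the two molecules, partner A has given up 0.17 e of charge at the transition state, and partner B has taken up 0.17 e of charge at the transition state.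

How far have the two bonds come? The saddle point carries an N7-C3 bond order of 0.21 at the transition state and a C3-Cl8 bond order of 0.36. N7-C3 stands at 23% of its change in bond order, and C3-Cl8 stands at 61% of its change in bond order. Bond making and bond breaking are thus less balanced than the forecaster expected. C3-Cl8 is further along than N7-C3 at the transition state, and along the path C3-Cl8 changes before N7-C3. The two forming and breaking bonds have made 42% of their change in bond order on average at the transition state. The same structure has a synchronicity of 0.54 at the transition state. The path runs in one stage. The blind forecast that the transition state would be central holds: this is a central transition state.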